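How high is the barrier of this step, and which of the numbers people quote counts as the barrier?

Look first at the drawing: `N#C[C:9]1=[C:2](C#N)[C@@H:3]2[CH2:5][CH2:4][C@H:10]1[CH:8]=[C:6]2c1ncco1>>N#C[c:9]1[c:2](C#N)[cH:3][c:6](-c2ncco2)[cH:8][cH:10]1.[CH2:5]=[CH2:4]`. C9 and C2 each carry a cyano group, and these two carbons sit next to the bridgeheads C10 and C3. C6 carries the oxazolyl ring, and C8 beside it carries a hydrogen. The third bridge, C4 and C5, holds hydrogens alone and ties C3 to C10. To reach the products, C3-C5 and C10-C4 break, and C4-C5 rises to a double bond. The remaining ring of six carbons ends as the benzene ring of the product.

The step drawn here, read from left to right, is a retro-Diels-Alder loss of an alkene from a bicyclooctadiene to an arene.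

The forecaster reasoned that the cyano groups and the oxazolyl ring should help the delocalised ring developing along the way. The forecaster expected the barrier to sit somewhat below that of the unsubstituted parent. It reasoned that two ordinary single bonds still had to be paid for. The forecaster thought that gaining the arene ring should outweigh trading two sigma bonds for one new pi bond. The split into two molecules was expected to temper that gain. The forecaster concluded that the step should run clearly downhill in electronic energy.

Now we need a convention before any number means anything. What follows is electronic energy at ωB97M-V/def2-TZVP on geometries from B3LYP-D3(BJ)/def2-SVP in the gas phase wherever nothing else is named, with each barrier counted from the reactant at its lowest located minimum. On that convention the step has a barrier of 36.9 kcal/mol in electronic energy above the reactant at its lowest located minimum at ωB97M-V/def2-TZVP//B3LYP-D3(BJ)/def2-SVP in the gas phase. The blind forecast of 33.0 kcal/mol for the barrier in electronic energy above the reactant at its lowest located minimum at ωB97M-V/def2-TZVP//B3LYP-D3(BJ)/def2-SVP in the gas phase came out 3.9 kcal/mol too low.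

Let us now leave the bare electronic energy, one kind at a time. With zero-point energy the step has a barrier of 33.9 kcal/mol in electronic energy with zero-point energy above the reactant at its lowest located minimum at ωB97M-V/def2-TZVP//B3LYP-D3(BJ)/def2-SVP in the gas phase. Enthalpy brings a barrier of 34.3 kcal/mol in enthalpy above the reactant at its lowest located minimum at ωB97M-V/def2-TZVP//B3LYP-D3(BJ)/def2-SVP in the gas phase. The harmonic free energy brings a barrier of 33.6 kcal/mol in free energy (harmonic, 1 atm) above the reactant at its lowest located minimum at ωB97M-V/def2-TZVP//B3LYP-D3(BJ)/def2-SVP in the gas phase. The standard state of a free energy is the reference at which every species is counted, a fixed pressure of gas or a fixed concentration of solute. Switching the harmonic free energy to the molar standard state gives a barrier of 33.6 kcal/mol in free energy (harmonic, 1 M) above the reactant at its lowest located minimum at ωB97M-V/def2-TZVP//B3LYP-D3(BJ)/def2-SVP in the gas phase.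

Next, keep the geometries and change the method. With the saddle point and the minima on both sides kept as optimised at B3LYP-D3(BJ)/def2-SVP, the barrier in electronic energy above the reactant at its lowest located minimum in the gas phase comes to 31.0 kcal/mol at B3LYP-D3(BJ)/def2-SVP, 30.8 kcal/mol at B3LYP-D3(BJ)/6-31G(d), 37.5 kcal/mol at PBE0-D3(BJ)/def2-SVP, 39.8 kcal/mol at ωB97X-D/def2-SVP and 36.9 kcal/mol at ωB97M-V/def2-TZVP.

A continuum solvent comes last. Going from the gas phase to the SMD (solvation model based on density) continuum model of acetonitrile at B3LYP-D3(BJ)/def2-SVP, in electronic energy, moves the barrier, counted from the reactant at its lowest located minimum, by 0.1 kcal/mol, which counts as about the same.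

Where does the step lead? The path ends with a 4.4 kcal/mol reaction energy in electronic energy between the minima at the two ends of the path at ωB97M-V/def2-TZVP//B3LYP-D3(BJ)/def2-SVP in the gas phase. Separation brings a 7.7 kcal/mol reaction energy in electronic energy between the separate, relaxed molecules of the two sides at ωB97M-V/def2-TZVP//B3LYP-D3(BJ)/def2-SVP in the gas phase. The blind forecast of -21.0 kcal/mol for the reaction energy in electronic energy between the separate, relaxed molecules of the two sides at ωB97M-V/def2-TZVP//B3LYP-D3(BJ)/def2-SVP in the gas phase came out 28.7 kcal/mol too low.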